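Both paths start from the same two molecules, the diene `C=C/C=C/c1cccs1` and the alkyne `C#CC#N`, and both end in a six-membered ring with two carbon-carbon double bonds. With labels the diene reads `c1csc(/[CH:9]=[CH:8]/[CH:2]=[CH2:7])c1`: the chain runs C7, C2, C8, C9, the thiophene ring hangs on C9, and C7 is the methylene end. With labels the alkyne reads `N#C[C:5]#[CH:6]`: C5 carries the cyano group and C6 carries a hydrogen. Each path joins the two chain ends to the two alkyne carbons, and the fork lies in the pairing alone.

The meta path is drawn as `c1csc(/[CH:9]=[CH:8]/[CH:2]=[CH2:7])c1.N#C[C:5]#[CH:6]>>N#C[C:5]1=[CH:6][C@@H:9](c2cccs2)[CH:8]=[CH:2][CH2:7]1`, where C7-C5 and C9-C6 form. Going round its ring gives C5, C6, C9, C8, C2, C7. The ortho path is drawn as `c1csc(/[CH:9]=[CH:8]/[CH:2]=[CH2:7])c1.N#C[C:5]#[CH:6]>>N#C[C:5]1=[CH:6][CH2:7][CH:2]=[CH:8][C@H:9]1c1cccs1`, where C7-C6 and C9-C5 form. Going round this ring gives C5, C6, C7, C2, C8, C9. The remaining changes are shared. C7-C2 and C8-C9 each drop to a single bond, C2-C8 rises to a double bond, and C5-C6 drops to a double bond. No bond of the thiophene ring changes in either drawing. In the meta product C6 lies between C9 and C5, and in the ortho product C9 is bonded to C5 directly. At each transition state the reacting atoms form a ring of six atoms.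

Three questions stand open. How far has each new bond come at each transition state? How high is each barrier, and does one path stand apart from the other? Where do the two transition states differ?

The charges are IAO charges and the bond orders are of Wiberg's kind, in the IAO basis, at B3LYP-D3(BJ)/def2-SVP. Taking the meta pairing, C7-C5 has made 27% of its change in bond order at the meta transition state, and C9-C6 has made 32% of its change in bond order. Across the fork, C7-C6 has made 40% of its change in bond order at the ortho transition state, and C9-C5 has made 11% of its change in bond order.

The height of each path comes next. Unless something else is named, an energy here is an electronic energy at ωB97M-V/def2-TZVP on geometries from B3LYP-D3(BJ)/def2-SVP in the gas phase and a barrier is counted from the separated molecules. Set side by side, the barrier in electronic energy above the separated molecules at ωB97M-V/def2-TZVP//B3LYP-D3(BJ)/def2-SVP in the gas phase on the meta path, 18.7 kcal/mol, and that on the ortho path, 18.6 kcal/mol, are about the same. As for the gap, the barrier in electronic energy above the separated molecules at ωB97M-V/def2-TZVP//B3LYP-D3(BJ)/def2-SVP in the gas phase of the ortho path and that of the meta path lie 0.1 kcal/mol apart, which counts as about the same. For the choice between the two, the ortho path and the meta path lie too close to name a winner. And what of the two products, with their different placing of the thiophene ring and the cyano group? Here the reaction energy in electronic energy between the separate, relaxed molecules of the two sides at ωB97M-V/def2-TZVP//B3LYP-D3(BJ)/def2-SVP in the gas phase on the meta path, -63.4 kcal/mol, and that on the ortho path, -63.5 kcal/mol, are about the same.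

Now the transition states themselves. Where does each saddle point stand along its path? In the calculation, the transition state is early in both paths. Turning to the diene ends, the two paths are about the same in the charge on C7 and the charge on C9, all at the transition state. The alkyne carbons are the atoms to compare next. The calculation places -0.08 e on C5 at the meta transition state and -0.15 e on C6. The other pairing has -0.10 e on C5 at the ortho transition state and -0.13 e on C6. Which new bond has come further on the ortho path? Here C7-C6 is further along than C9-C5 at the ortho transition state.

The level used for the geometries has its own barriers for these two saddle points. There, the barrier in electronic energy above the separated molecules at B3LYP-D3(BJ)/def2-SVP in the gas phase on the ortho path, 9.5 kcal/mol, is lower than that on the meta path, 14.3 kcal/mol.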